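In `COC(=O)c1ccc(/[N:5]=[CH:4]/[C:1](C(=O)OC)=[N+:6]=[N-:9])cc1>>COC(=O)c1ccc(-[n:5]2[cH:4][c:1](C(=O)OC)[n:6][n:9]2)cc1` the bond to be made is N5-N9, and N5-C4, C4-C1 and C1-N6 have to change their drawn order. As drawn, from left to right, this step is a ring closure of an alpha-diazoimine to a 1,2,3-triazole. On the left stands an open chain on a benzene ring. That ring carries a methyl ester group and, at the para position, the imine nitrogen N5. The imine double bond is N5-C4, with the aryl group and C1 drawn trans across it. C4 bears one hydrogen. C1 bears a second methyl ester group and the diazo unit, in which N6 has the formal positive charge and N9, the end of the chain, has the formal negative charge. On the right stands a five-membered ring of two carbons and three nitrogens, uncharged as drawn, with the aryl group on a ring nitrogen and the second methyl ester group on a ring carbon. Read round the ring, the atoms stand in the sequence N5, C4, C1, N6, N9. The new bond N5-N9 joins the diazo end to the imine nitrogen and closes this ring. In a Kekulé drawing of the ring, N5-C4 and C1-N6 each drop to a single bond and C4-C1 rises to a double bond. The formal charges on N6 and N9 are gone on the right. No bond between two labelled atoms is gone from the drawing. A single level serves throughout, B3LYP-D3(BJ)/def2-SVP in the gas phase, for geometries and harmonic frequencies too; each reaction energy is the difference between the reactant and the product, each at its lowest located minimum: what the product side has, less what the reactant side has; throughout this class one molecule becomes another. A correction of +1.8 kcal/mol leads from this step's reaction energy of -13.0 kcal/mol in electronic energy to -11.2 kcal/mol with zero-point energy. Every vibration keeps some energy even at absolute zero, its zero-point energy; the number of molecules stays the same, so no free motion is traded for vibration: the correction comes from vibrations that have grown stiffer or softer. Whatever the class, over 14,077 computed steps in which one molecule becomes another, the largest with 26 non-hydrogen atoms, the corrections have their median at 0.0 kcal/mol; -0.9 kcal/mol to +1.8 kcal/mol holds four in five; for a step whose class is not counted, that gives: the electronic reaction energy as it stands, margin 1.8 kcal/mol. The 92 steps counted for this class have their median correction at +2.1 kcal/mol, and four in five of the corrections lie between +1.8 kcal/mol and +2.5 kcal/mol; this step's own correction lies at the lower end of that range. On a further step of the class the estimate of the reaction energy with zero-point energy is its electronic reaction energy plus 2.1 kcal/mol, give or take 0.4 kcal/mol (how far that range reaches from its median); what the margin covers is the correction's spread, not the error of a reaction energy. On this step the coarser rule adds nothing: -13.0 kcal/mol against -11.2 kcal/mol computed, 1.8 kcal/mol apart, inside the coarser rule's margin of 1.8 kcal/mol. The class's rule yields -13.0 kcal/mol plus 2.1 kcal/mol, that is -10.9 kcal/mol, and leaves 0.3 kcal/mol to the computed -11.2 kcal/mol: inside the class's margin of 0.4 kcal/mol; of the two the class's rule lands nearer.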